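Good morning, everyone. Start with me at the reactant end of the path, where every bond stands as you see it drawn on the left of this scheme: `CC[N:9]=[N+:7]=[N-:3].COC[C:1]#[CH:2]>>CC[n:9]1[n:7][n:3][cH:2][c:1]1COC`. The step drawn here, read from left to right, is a 1,3-dipolar cycloaddition of an azide to an alkyne. Take the left side atom by atom, and keep the labels in your head. In the azide you have a chain of three nitrogens. N9 carries the ethyl group, N7 in the middle bears the formal plus charge, and N3 at the tip of the chain bears the formal minus charge. In the alkyne, C1 carries the methoxymethyl group and C2 carries the hydrogen, and a triple bond joins the two carbons.

Now look at the right side. The product as drawn holds a ring of five atoms. Read round that ring and you go from N9 to N7 to N3 to C2 to C1 and back to N9. Two bonds form: N9-C1 and N3-C2. The remaining ring bonds are there in the partners as drawn: N9-N7 and N7-N3 in the azide, C1-C2 in the alkyne. The ethyl group stays on N9 and the methoxymethyl group stays on C1, so these two groups sit on neighbouring ring atoms in the product.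

Two conventions, and then we walk. Unless something else is named, barriers are counted from the complex of the two partners and given in electronic energy, in the gas phase, at B3LYP-D3(BJ)/def2-SVP. The bond orders are of Wiberg's kind, in the IAO basis.

Now move forward along the path. Where does the transition state lie? 31% of the stretch of the path in which the bonds change lies before the transition state. Fix your eye on N9-C1 and N3-C2 at that saddle point. 31% of the way along the stretch of the path in which the bonds change, the electronic energy at B3LYP-D3(BJ)/def2-SVP in the gas phase lies 17.7 kcal/mol above the complex of the two partners; N9-C1 measures 2.21 Å (bond order 0.26), N3-C2 measures 2.15 Å (0.31). How high is the climb to it? The calculation gives a barrier that comes to 17.7 kcal/mol in electronic energy above the complex of the two partners at B3LYP-D3(BJ)/def2-SVP in the gas phase. Beside it stands a barrier that comes to 22.0 kcal/mol in electronic energy above the complex of the two partners at ωB97M-V/def2-TZVP//B3LYP-D3(BJ)/def2-SVP in the gas phase. How far have the two forming bonds come at this saddle point? The two forming bonds have made 22% of their change in bond order at the transition state, on average: by that measure (under 40% early, over 60% late) it is early; where it lies on the way, in per cent of the stretch, is another measure.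

Keep walking, and note this as you go: along the path the bonds change in one stage. What do N9-C1 and N3-C2 look like towards the close of the stretch? 97% of the way along the stretch of the path in which the bonds change, the electronic energy at B3LYP-D3(BJ)/def2-SVP in the gas phase lies 57.3 kcal/mol below the complex of the two partners; N9-C1 measures 1.49 Å (bond order 1.15), N3-C2 measures 1.40 Å (1.29). The point at 97% of that stretch is not the path's end: its energy stands 13.8 kcal/mol above the minimum at the product end of the path. For the path as a whole, the calculation arrives at a reaction energy of -71.1 kcal/mol in electronic energy between the minima at the two ends of the path at B3LYP-D3(BJ)/def2-SVP in the gas phase.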